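Let us start with what is drawn. The diene `Cl/[CH:8]=[CH:4]/[CH:7]=[CH2:2]` carries a chlorine on C8 and has a plain methylene end at C2. The alkene `CC(=O)[C:1](C)=[CH2:6]` has an acetyl group and a methyl group on C1, while C6 is an unsubstituted methylene. The product is `CC(=O)[C@@:1]1(C)[CH2:2][CH:7]=[CH:4][C@H:8](Cl)[CH2:6]1`, a six-membered ring as drawn.

We read the bond changes off the drawings. C2-C1 forms and C8-C6 forms. C7-C4 rises to a double bond. C2-C7 drops to a single bond, C4-C8 drops to a single bond, and C1-C6 drops to a single bond. So the quaternary carbon C1 ends up next to C2, and the chlorine-bearing C8 is joined to C6. At the saddle point the reacting atoms form a ring of six atoms, the diene is s-cis, and the approach is exo.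

Now our questions. How high is the barrier? And which number do we mean when we say that word, given one saddle point and several ways of counting?

We fix a convention before writing anything down: the level is ωB97M-V/def2-TZVP//B3LYP-D3(BJ)/def2-SVP in the gas phase and the energies are given in electronic energy, unless something else is named; a barrier is counted from the separated molecules. With that, the calculation finds a 19.6 kcal/mol barrier in electronic energy above the separated molecules at ωB97M-V/def2-TZVP//B3LYP-D3(BJ)/def2-SVP in the gas phase.

Next we walk through the kinds of energy. With the vibrational ground level included we get a 21.4 kcal/mol barrier in electronic energy with zero-point energy above the separated molecules at ωB97M-V/def2-TZVP//B3LYP-D3(BJ)/def2-SVP in the gas phase. The enthalpy of activation is the enthalpy of the saddle point minus that of the starting molecules, thermal contributions included. For this step it comes out as a 20.5 kcal/mol barrier in enthalpy above the separated molecules at ωB97M-V/def2-TZVP//B3LYP-D3(BJ)/def2-SVP in the gas phase. What does the free energy look like? We write on the board a 34.8 kcal/mol barrier in free energy (harmonic, 1 atm) above the separated molecules at ωB97M-V/def2-TZVP//B3LYP-D3(BJ)/def2-SVP in the gas phase. As a shift, going from electronic energy to free energy (harmonic, 1 atm) at B3LYP-D3(BJ)/def2-SVP in the gas phase raises the barrier, counted from the separated molecules, by 15.2 kcal/mol. Treating the low modes differently, we have a 35.3 kcal/mol barrier in free energy (low modes after Grimme, 1 atm) above the separated molecules at ωB97M-V/def2-TZVP//B3LYP-D3(BJ)/def2-SVP in the gas phase. Changing the standard state, the harmonic value is a 32.9 kcal/mol barrier in free energy (harmonic, 1 M) above the separated molecules at ωB97M-V/def2-TZVP//B3LYP-D3(BJ)/def2-SVP in the gas phase, and with both changes we obtain a 33.4 kcal/mol barrier in free energy (low modes after Grimme, 1 M) above the separated molecules at ωB97M-V/def2-TZVP//B3LYP-D3(BJ)/def2-SVP in the gas phase.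

Then we keep the geometries and change the level. Side by side, the barrier in electronic energy above the separated molecules in the gas phase, always with the saddle point and the minima on both sides as optimised at B3LYP-D3(BJ)/def2-SVP, comes to 12.8 kcal/mol at B3LYP-D3(BJ)/def2-SVP, 15.3 kcal/mol at M06-2X/6-31G(d), 18.9 kcal/mol at M06-2X/def2-TZVP, 14.3 kcal/mol at PBE0-D3(BJ)/def2-TZVP and 19.6 kcal/mol at ωB97M-V/def2-TZVP. Against the geometry's own level, in electronic energy in the gas phase, the change from B3LYP-D3(BJ)/def2-SVP to M06-2X/6-31G(d)//B3LYP-D3(BJ)/def2-SVP raises the barrier, counted from the separated molecules, by 2.5 kcal/mol. Likewise, in electronic energy in the gas phase, the change from B3LYP-D3(BJ)/def2-SVP to M06-2X/def2-TZVP//B3LYP-D3(BJ)/def2-SVP raises the barrier, counted from the separated molecules, by 6.1 kcal/mol. And in electronic energy in the gas phase, the change from B3LYP-D3(BJ)/def2-SVP to PBE0-D3(BJ)/def2-TZVP//B3LYP-D3(BJ)/def2-SVP raises the barrier, counted from the separated molecules, by 1.4 kcal/mol.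

The medium comes at the end. For toluene, going from the gas phase to a conductor-like polarizable continuum model of toluene at B3LYP-D3(BJ)/def2-SVP, in electronic energy, moves the barrier, counted from the separated molecules, by 0.4 kcal/mol, which counts as about the same, and going from the gas phase to the SMD (solvation model based on density) continuum model of toluene at B3LYP-D3(BJ)/def2-SVP, in electronic energy, moves the barrier, counted from the separated molecules, by 0.6 kcal/mol, which counts as about the same. For acetonitrile, going from the gas phase to a conductor-like polarizable continuum model of acetonitrile at B3LYP-D3(BJ)/def2-SVP, in electronic energy, moves the barrier, counted from the separated molecules, by 0.8 kcal/mol, which counts as about the same, and going from the gas phase to the SMD (solvation model based on density) continuum model of acetonitrile at B3LYP-D3(BJ)/def2-SVP, in electronic energy, moves the barrier, counted from the separated molecules, by 0.5 kcal/mol, which counts as about the same.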